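How far along its path does the saddle point of this step lie, and how does that compare with other steps of its kind?

Let us start at the reactant end of the path, before any bond has started to change, where there are two molecules, the sulfide `C/C=C/SC` and the peracid `CC(=O)OO`. With labels on the reacting atoms, the whole step as drawn is `C/C=C/[S:8]C.C[C:3](=[O:2])[O:7][OH:9]>>C/C=C/[S@:8](C)=[O:9].C[C:3]([OH:2])=[O:7]`.

As drawn, from left to right, this step is an oxidation of a sulfide or thiophene at sulfur by a peracid.

Take the sulfide. S8 carries two groups. One is a methyl group. The other is a propenyl group, attached through a carbon of its carbon-carbon double bond, so an alkene carbon stands right next to S8. The methyl group on the other alkene carbon is drawn trans to S8. At this end of the path, S8 bears no oxygen.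

Now the peracid. C3 carries a methyl group, a double bond to O2 and a single bond to O7. O7 is joined to O9, and O9 carries H9. Reading along the chain, we pass from C3 through O7 and O9 to H9.

Next, the bonds that change. Two bonds form and two break. S8-O9 forms, and O9-O7 breaks, which takes O9 away from the peracid and places it on sulfur. O9-H9 breaks and H9-O2 forms, which moves the hydrogen from O9 to O2. In the same step, O7-C3 rises to a double bond and C3-O2 drops to a single bond.

Look at what stands at the product end. On the sulfur side we have `C/C=C/[S@:8](C)=[O:9]`, where S8 keeps its methyl and propenyl groups and carries O9 through a double bond as drawn, with a defined handedness at S8. On the peracid side we have `C[C:3](=[O:7])[OH:2]`, where C3 keeps its methyl group, O7 is the doubly bonded oxygen, and O2 carries the former H9.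

One saddle point lies on the path between these two ends, and your question is about that point.

Counted from the complex of the two partners, the energies are electronic, at B3LYP-D3(BJ)/def2-SVP in the gas phase; how far a bond has come is measured by the share made of its change in Wiberg bond order from end to end of the path. This step's barrier is 16.3 kcal/mol and its reaction energy -40.8 kcal/mol. The saddle point has S8-O9 at 2.09 Å (bond order 0.46), H9-O2 at 1.64 Å (bond order 0.15), O9-H9 at 1.01 Å (bond order 0.71) and O9-O7 at 1.87 Å (bond order 0.46). On the mean the four forming and breaking bonds have come 30% of their way at the saddle point; the 74 steps of its class computed alike show a median of 26%, eight of ten between 22% and 32%: this step lies inside that span. Of these steps the half with a reaction energy of -41.7 kcal/mol or under has its saddle points at a median of 24%, the other half at 28%: in this class the bonds have come less far at the saddle points of the more downhill steps; this step is of the less downhill half. From class to class: of the 116 classes computed alike, the third whose median reaction energies are the most downhill (-107.7 kcal/mol to -31.9 kcal/mol) has its classes' saddle points at a median of 27%, the middle third 40%, the third at the uphill end (-6.0 kcal/mol to +37.8 kcal/mol) 51%; this step's class, at -41.7 kcal/mol, is of the first third; for related steps textbooks know this direction, the more downhill the earlier the saddle point, as the Hammond postulate. On a next step of this step's class allow for 6 points to either side of the class's median: eight of ten or more of its steps lie within that; less far the more downhill that next step is. A basis as small as def2-SVP describes oxidised sulfur poorly. For steps of this kind the more reliable ωB97M-V/def2-TZVP puts the reaction energy about 10 kcal/mol lower than B3LYP-D3(BJ)/def2-SVP does, which would make it about -51 kcal/mol for this step. At ωB97M-V/def2-TZVP the median reaction energy for this step's class would be about -52 kcal/mol in place of -41.7 kcal/mol.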